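The ring in which the bonds change has five atoms at the transition state, and the reaction that builds it is `CC(=O)[C:5]#[N+:4][O-:3].CN(C)C(=O)[CH:8]=[CH2:7]>>CC(=O)[C:5]1=[N:4][O:3][C@H:8](C(=O)N(C)C)[CH2:7]1`. Take the two molecules in turn, starting with the three-atom piece. `CC(=O)[C:5]#[N+:4][O-:3]` is a nitrile oxide that carries an acetyl group. C5 holds that acetyl group and is drawn with a triple bond to N4. N4 bears a formal plus charge, and O3, bonded to N4 alone, bears a formal minus charge. So this molecule brings the chain C5, N4, O3 to the reaction. The other molecule, `[CH2:7]=[CH:8]C(=O)N(C)C`, is an acrylamide with two methyl groups on its nitrogen. Its carbon-carbon double bond runs from C8, which carries the dimethylamide group and one hydrogen, to C7, a methylene end. So this molecule brings two atoms, C8 and C7.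

Now read the connections off the product, `CC(=O)[C:5]1=[N:4][O:3][C@H:8](C(=O)N(C)C)[CH2:7]1`, a five-membered ring. C5 is bonded to C7 there, so C5-C7 forms. O3 is bonded to C8, so O3-C8 forms. C5-N4 drops to a double bond, and C7-C8 drops to a single bond. N4-O3 is drawn as a single bond on both sides, and the formal charges on N4 and O3 are gone in the product. As drawn, the oxygen ends up on the carbon that bears the amide, and C5 on the methylene end. C7 keeps its two hydrogens and C8 its one, and C8 is drawn as a stereocentre in the product. The acetyl group and the dimethylamide group stay as drawn. Every atom of both molecules ends up in the product, with nothing split off.

How high is the barrier to this ring closure?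

No structure was relaxed in a solvent: each number there rests on single points at the gas-phase geometries and is set against the gas phase; energies are electronic, at B3LYP-D3(BJ)/def2-SVP, the barrier counted from the complex of the two partners; 0.5 kcal/mol or less counts as about the same. The calculation gives this ring closure a barrier of 16.0 kcal/mol in the gas phase. For acetonitrile, the conductor-like model lowers the barrier by 2.5 kcal/mol; SMD lowers it by 2.8 kcal/mol. For toluene, the conductor-like model lowers the barrier by 1.3 kcal/mol; SMD lowers it by 1.4 kcal/mol. Of the two solvents in the conductor-like model, acetonitrile gives the lower barrier, by 1.2 kcal/mol. Charges are IAO charges. The labelled atoms are C5, N4 and O3 of the nitrile oxide and C8 and C7 of the acrylamide; C5-C7 and O3-C8 form at them, C5-N4 drops to a double bond and C7-C8 drops to a single bond. At the transition state the labelled atoms bear 0.15 e less charge, signs aside, than at the reactant end of the path. Take 100 steps computed alike whose labelled atoms bear over 0.10 e less charge, signs aside, at the transition state: acetonitrile in the conductor-like model lowers the barrier in 31 of them, leaves it about the same in 36 and raises it in 33; this step is among the 31 with the lower barrier; in SMD acetonitrile lowers this step's barrier.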